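Take the drawn structures first and look at what sits on and next to the reacting atoms: `c1coc(/[CH:9]=[CH:1]/[CH2:6][B:3]2OCCO2)c1>>c1coc([C@H:9]([CH:1]=[CH2:6])[B:3]2OCCO2)c1`. The step drawn here, read from left to right, is a 1,3-borotropic shift of an allylboron compound.

What do you see at C9? It carries one hydrogen and a furan ring, attached through the ring carbon next to the ring oxygen, and a double bond joins it to C1. The furan ring is five-membered, with one oxygen and four carbons, and none of its bonds changes between the two sides. C1 carries one hydrogen and is bonded on its other side to C6. Across the C1-C9 double bond, the furan ring and C6 are drawn trans.

And C6? It is a methylene carbon with two hydrogens, bonded to C1 and to B3. What does boron bear? B3 has three neighbours: C6 and two oxygens. A two-carbon bridge links those oxygens, so boron sits in a five-membered ring of boron, two oxygens and two carbons. That ring is also the same on both sides.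

Now, which bonds change? The B3-C6 bond breaks and a new bond, B3-C9, forms. The C1-C9 bond drops to a single bond, and C6-C1 rises to a double bond. All hydrogens stay on the carbons that carried them.

What is new in the product? C9 now bears four different groups: hydrogen, the furan ring, B3 and C1. It is a stereocentre, drawn with one configuration, and C6 is the methylene end of a vinyl group.

Gas phase, electronic energies, barriers from the reactant at its lowest located minimum; the geometries come from B3LYP-D3(BJ)/def2-SVP. From B3LYP-D3(BJ)/def2-SVP to ωB97M-V/def2-TZVP this step's barrier goes from 43.6 kcal/mol to 42.0 kcal/mol: by -1.6 kcal/mol. The class's own record, 87 steps computed alike: a median move of -1.5 kcal/mol, eight of ten from -2.9 kcal/mol to -0.6 kcal/mol: this step lies inside that span. A next step of this class computed alike: its barrier at B3LYP-D3(BJ)/def2-SVP plus the class's median, give or take 1.4 kcal/mol, is what to expect at ωB97M-V/def2-TZVP: it held in eight of ten or more of these steps. For this step the sum is 42.1 kcal/mol and the barrier at ωB97M-V/def2-TZVP 42.0 kcal/mol: 0.1 kcal/mol apart, within the allowance; with nothing added the two barriers lie 1.6 kcal/mol apart; this step is itself among the 87 steps counted.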